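`COC(=O)[C:1]1=[CH:2][CH:8]=[CH:6][CH2:5][S:9]1>>COC(=O)[C:1](/[CH:2]=[CH:8]\[CH:6]=[CH2:5])=[S:9]`

`c1cc([C:1]2=[CH:2][CH:8]=[CH:6][CH2:5][S:9]2)co1>>c1cc([C:1](=[S:9])/[CH:2]=[CH:8]\[CH:6]=[CH2:5])co1`

The pair shown is made of two reactions of a single class: from left to right as drawn, a six-electron ring opening of a 2H-thiopyran, in which the bond from sulfur to the saturated ring carbon breaks, to an open-chain thiocarbonyl compound with a cis middle double bond each time.

In the methoxycarbonyl member and the 3-furyl member alike, the left-hand side is a six-membered ring of S9, C1, C2, C8, C6 and C5, in which sulfur is bonded to C1 and to the methylene carbon C5, and the double bonds lie between C1 and C2 and between C8 and C6. The right-hand side of each is an open chain of C1, C2, C8, C6 and C5, with S9 as the thiocarbonyl sulfur on C1 and C5 as a terminal methylene carbon. S9-C5 breaks, so the ring is gone. S9-C1 rises to a double bond. C8-C2 rises to a double bond, and C5-C6 rises to a double bond. C2-C1 drops to a single bond, and C6-C8 drops to a single bond. The one group that is changed is the substituent on C1. In the methoxycarbonyl member, C1 bears a methoxycarbonyl group, bound through its carbonyl carbon. In the 3-furyl member, C1 bears a furan ring, bound through a ring carbon that is not adjacent to the ring oxygen. On the left-hand side, the group stands directly on C1, a ring atom whose bonds change, with S9 and C2 as its neighbours. On the right-hand side, it stands on that same atom, now the thiocarbonyl carbon.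

In the solvent model no structure is relaxed again: reactants and products stand as optimised in the gas phase; only the medium changes; the reaction energies stay electronic and at B3LYP-D3(BJ)/def2-SVP; a reaction energy is, for both members, the difference between the reactant and the product, each at its lowest located minimum, left-hand side subtracted from right-hand side; lower means further towards the negative; at 1.0 kcal/mol or less apart, two reaction energies are too close to call. The methoxycarbonyl member's reaction energy in the gas phase amounts to 19.2 kcal/mol, the 3-furyl member's to 14.3 kcal/mol; the difference comes to 4.9 kcal/mol, and the lower value belongs to the 3-furyl member. The methoxycarbonyl member has a reaction energy of 19.3 kcal/mol in a conductor-like polarizable continuum model of toluene, the 3-furyl member one of 14.0 kcal/mol: a difference of 5.3 kcal/mol, and the 3-furyl member lies lower. Run the 3-furyl member's reaction forwards and the methoxycarbonyl member's backwards, on paper: the energy of that exchange is the 3-furyl member's reaction energy less the methoxycarbonyl member's. As the medium changes, the methoxycarbonyl member's reaction energy shifts by +0.1 kcal/mol, the 3-furyl member's by -0.3 kcal/mol; the difference was -4.9 kcal/mol and becomes -5.3 kcal/mol: a change of 0.4 kcal/mol. The count for this class covers 222 pairs built from 205 reactions: the median shift of a reaction energy is 0.7 kcal/mol in size, the median change of a difference 0.3 kcal/mol; eight in ten differences change by 0.6 kcal/mol or less; of 181 pairs with a lower member in the gas phase, that member is still the lower in the conductor-like model of toluene in 177, the other one in none, and the call is too close in 4; that count includes this pair. Given a further pair from this class, estimate the difference in the conductor-like model of toluene by the one in the gas phase; eight times out of ten the two lie within 0.6 kcal/mol; the lower member stays the lower in 177 of 181 pairs that can be ranked; one reaction energy alone shifts by 0.7 kcal/mol in the median, at least double the 0.3 kcal/mol of a difference; the counts compare one setting with the other and give no verdict on the continuum model. For this pair the rule is off by 0.4 kcal/mol, a miss within the 0.6 kcal/mol that covers eight pairs in ten; the 3-furyl member stays the lower member, in the gas phase and in the conductor-like model of toluene.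

How often such an estimate holds was counted on some computed cases of the class; for further cases it may hold less often.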